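The bonds that have to change can be read atom by atom from this reaction: `CC(=O)N(C)[C:4]1=[CH:9][C@H:8]2O[C@@H:5]1[CH:3]=[CH:1]2>>CC(=O)N(C)[C:4]#[CH:9].o1[cH:8][cH:1][cH:3][cH:5]1`.

As drawn, from left to right, this step is a retro-Diels-Alder loss of an alkyne from a 7-oxanorbornadiene to a furan.

Two bonds break: C8-C9 and C5-C4. In this direction no two atoms that were apart become joined, and the remaining changes are changes of bond order within the two fragments.

The starting material, `CC(=O)N(C)[C:4]1=[CH:9][C@@H:8]2[CH:1]=[CH:3][C@H:5]1O2`, is a bridged bicycle. Its six-membered carbon ring runs through C4, C9, C8, C1, C3 and C5 and back to C4, and a single oxygen atom bridges C5 and C8. That oxygen also closes two five-membered rings, one through C4 and C9 and the other through C3 and C1. C5 and C8 are the bridgehead carbons, and each holds the oxygen, one hydrogen and two ring carbons. The two carbon-carbon double bonds are drawn at C4-C9 and C1-C3.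

Cutting C8-C9 and C5-C4 takes the two-carbon unit of C4 and C9 out of the bicycle. That unit leaves as the alkyne `[CH:9]#[C:4]N(C)C(C)=O`, and in it C4-C9 rises to a triple bond. The atoms left behind are the oxygen, C8, C1, C3 and C5, five atoms in one ring, and they make up furan, `[cH:3]1[cH:1][cH:8]o[cH:5]1`. In that ring, C8-C1 gains double-bond character, C3-C5 gains double-bond character, and C1-C3 drops to a single bond.

The one substituent of the bicycle stands on C4. It is a nitrogen atom bound to C4 and carrying a methyl group and an acetyl group, so the carbonyl carbon of the acetyl group lies two bonds from C4. C4 has no hydrogen, while its partner C9 has one. The other double bond is bare: C1 and C3 each hold one hydrogen and no group. The two breaking bonds therefore differ as drawn. Each starts at a bridgehead carbon bearing the oxygen, but C5-C4 ends at the carbon with the nitrogen and C8-C9 ends at the carbon with the hydrogen. The methyl and acetyl groups stay on the nitrogen throughout, and the furan comes away with a hydrogen on each of its four carbons.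

At B3LYP-D3(BJ)/def2-SVP in the gas phase: electronic energies, counted from the minimum at the reactant end of the path; a bond's progress is the share made of its change in Wiberg bond order between the path's two ends.

35.4 kcal/mol up to the saddle point, +4.9 kcal/mol from end to end of the path.

At the saddle point C8-C9 measures 2.02 Å (bond order 0.45) and C5-C4 measures 2.38 Å (bond order 0.30).

There the two breaking bonds have come 61% of their way on the mean; in its class, 90 steps computed alike, the median is 60% and eight of ten lie between 59% and 62%: this step lies at the upper edge of that span.

Cut in two at their median reaction energy, +11.2 kcal/mol, these steps part so: the less uphill half has its saddle points at a median of 60%, the other half at 61%: in this class the two halves do not part clearly; this step is of the less uphill half.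

Its class beside two others computed alike, in the order of their median reaction energies; each gives that median and the median of how far the bonds have come at the saddle points: a 1,3-dipolar cycloaddition of a nitrile oxide to an alkene, 1,461 steps: -34.6 kcal/mol, 26%; a six-electron ring closure of a dienylketene to a cyclohexa-2,4-dienone, 94 steps: -28.2 kcal/mol, 28%; this step's class, 90 steps: +11.2 kcal/mol, 60%. At the more reliable ωB97M-V/def2-TZVP the median reaction energy for the 1,3-dipolar cycloaddition of a nitrile oxide to an alkene would be about -45 kcal/mol in place of -34.6 kcal/mol.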